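`[CH:1]#[N+:3][NH-:6].COC(=O)[CH:9]=[C:7](C)C>>COC(=O)[C@@H:9]1[NH:6][N:3]=[CH:1][C:7]1(C)C`

`[CH:1]#[N+:3][NH-:6].C[C:7](C)=[CH:9]C=O>>C[C:7]1(C)[CH:1]=[N:3][NH:6][C@H:9]1C=O`

Each of the two reactions drawn here, read from left to right, is a 1,3-dipolar cycloaddition of a nitrile imine to an alkene.

Same in both: the parent nitrile imine, with one hydrogen on C1, a triple bond from C1 to the positively charged N3, and N6 carrying the negative charge and one hydrogen. Also the same: the alkene core, a double bond C7-C9 where C7 carries two methyl groups and C9 carries one hydrogen plus the varied group.

Two bonds form, C1-C7 and N6-C9. No bond breaks as drawn. C7-C9 drops to a single bond, and C1-N3 is drawn triple on the left and double on the right.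

The one change is the group on C9. In the methoxycarbonyl member the alkene partner is an unsaturated methyl ester: C9 bears a carbonyl carbon with a methoxy group on it. In the formyl member the partner is an unsaturated aldehyde: that carbonyl carbon has a hydrogen in place of the methoxy group. The changed group sits directly on a reacting atom: C9 is one end of the new bond N6-C9.

Each product is a five-membered ring running C1, N3, N6, C9, C7. N6 keeps its hydrogen, C7 its two methyl groups, and C9 its hydrogen and carbonyl group; C9 is now a stereocentre.

The barriers are given in electronic energy, in the gas phase; at 1.0 kcal/mol or less a gap counts as too close to call; one set of geometries, from B3LYP-D3(BJ)/def2-SVP, serves both levels; either member's barrier starts from the separated molecules.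

At B3LYP-D3(BJ)/def2-SVP the barrier is 4.9 kcal/mol for the methoxycarbonyl member and 2.7 kcal/mol for the formyl member; the formyl member's is the lower by 2.2 kcal/mol.

At B3LYP-D3(BJ)/def2-TZVP, the methoxycarbonyl member has a barrier of 7.6 kcal/mol and the formyl member one of 5.1 kcal/mol; the gap is 2.5 kcal/mol, and the lower barrier is the formyl member's.

Between B3LYP-D3(BJ)/def2-SVP and B3LYP-D3(BJ)/def2-TZVP the two barriers move by +2.7 kcal/mol (the methoxycarbonyl member) and +2.4 kcal/mol (the formyl member); the gap, the formyl member's barrier less the methoxycarbonyl member's, goes from -2.2 kcal/mol to -2.5 kcal/mol: a move of 0.3 kcal/mol.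

With 52 pairs of 65 reactions of this class counted, the sizes of the moves have these medians: 2.4 kcal/mol for a barrier, 0.2 kcal/mol for a gap; for eight of ten gaps the move is 0.4 kcal/mol or less; the order that is called at B3LYP-D3(BJ)/def2-SVP, in 33 pairs, stands at B3LYP-D3(BJ)/def2-TZVP in 31, is turned round in none and is too close to call in 2; the count takes in this pair too.

For a further pair of this class, take the gap at B3LYP-D3(BJ)/def2-SVP as the estimate of the gap at B3LYP-D3(BJ)/def2-TZVP, usually to within 0.4 kcal/mol; a single barrier is another matter: its median move, 2.4 kcal/mol, is at least twice the gap's, 0.2 kcal/mol; none of these numbers says how accurate either level is.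

For this pair the gap's move is 0.3 kcal/mol: within the 0.4 kcal/mol that covers eight cases of ten; the pair's order holds: the formyl member has the lower barrier at B3LYP-D3(BJ)/def2-SVP and at B3LYP-D3(BJ)/def2-TZVP.

How often such an estimate holds was counted on some computed cases of the class; for further cases it may hold less often.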